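Which bonds change in `C1CC1[N+:1](=[CH2:4])[O-:9].COC[N:6]=[CH2:7]>>COC[N:6]1[O:9][N:1](C2CC2)[CH2:4][CH2:7]1`, and what does the computed barrier of this step say for a further step of its class? Two bonds form, C4-C7 and O9-N6; C4-N1 drops to a single bond, and C7-N6 drops to a single bond. The step drawn here, read from left to right, is a 1,3-dipolar cycloaddition of a nitrone to an imine. This way round is one of two ways in which these two partners could add; calculation alone does not settle which way such partners take in an experiment. In the nitrone, N1 bears the formal positive charge and three substituents: the methylene carbon C4 through a double bond, O9 with the formal negative charge, and a cyclopropyl group, a three-membered carbon ring. The imine has a methylene carbon, C7, double-bonded to N6, and N6 carries a methoxymethyl group, in which a methylene carbon stands between N6 and the ether oxygen. C4 and C7 each carry two hydrogens and no other substituent. The product is a neutral five-membered ring with O9 between N1 and N6, and neither N1 nor O9 carries a formal charge there. The level is B3LYP-D3(BJ)/def2-SVP throughout, and the kind of energy is electronic; every barrier is taken from the separated molecules; the structures are the gas-phase ones throughout, and a solvent model is laid on them in single-point calculations. This step has a barrier of 14.1 kcal/mol in a conductor-like polarizable continuum model of acetonitrile and one of 12.5 kcal/mol in the SMD (solvation model based on density) continuum model of acetonitrile; that makes a shift of -1.6 kcal/mol. In the class as counted, 65 steps, a median shift of -1.1 kcal/mol is found, and a span of -1.7 kcal/mol to -0.6 kcal/mol for eight of ten; this step, itself not counted, lies within that span; most steps with a note of their own were left out of such counts, and so was this one. When a further step of the class is taken up, its barrier in the conductor-like model of acetonitrile less 1.1 kcal/mol stands for the one in the SMD model of acetonitrile, in most cases within 0.6 kcal/mol, the span's greatest distance from the median; the margin speaks of the shift alone and leaves open whether either model is right; the margin of this class is larger than half of its median shift (0.6 kcal/mol against 1.1 kcal/mol): in eight of ten counted steps the barrier shifts the same way, by -1.7 kcal/mol at one end and -0.6 kcal/mol at the other. Carried out on this step, the rule gives 14.1 kcal/mol less 1.1 kcal/mol, that is 13.0 kcal/mol, while the SMD model of acetonitrile gives 12.5 kcal/mol; the gap, 0.5 kcal/mol, lies inside the margin; without the 1.1 kcal/mol of the rule the gap is 1.6 kcal/mol.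

How often such an estimate holds was counted on some computed cases of the class; for further cases it may hold less often.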